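Notes to self on the methane loss from `CCNC(C)O`. The forecaster could see the drawn structures, the list of bonds that change, the level and the medium. It saw no energy, no length and no bond order from the calculation.

What the drawing says: `C[CH2:2][NH:4][CH:9](O)[CH3:6]>>C/[CH:2]=[NH+:4]\[CH-:9]O.[CH4:6]`. H2 sits on C2, the carbon next to N4 on the ethyl side. C9 is on the other side of N4 and carries the hydroxyl group and the methyl carbon C6. C2-H2 breaks, C9-C6 breaks, C6-H2 forms, and the methyl group goes off as methane, `C`. What stays is `C/[CH:2]=[NH+:4]\[CH-:9]O`, drawn with a positive formal charge on N4 and a negative one on C9. The reacting atoms close a ring of five atoms at the transition state.

Now the forecast, in short. The forecaster reasoned that nothing in the reactant would support a product with separated charges. It thought that the hydroxyl group on C9 would do little for the carbanion, and that the ethyl group would give only inductive help. Expelling a saturated methyl group was expected to be costly, since the forecaster judged that an unactivated carbon-carbon bond would have to break and that a new bond to hydrogen would have to form at a carbon with no polarisation behind it. From such a costly step the forecaster inferred a very high barrier and a late transition state. At that transition state the bond from C9 to the methyl carbon should already be strongly stretched, while the new bond from the methyl carbon to the hydrogen should still be longer than a normal one.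

Geometry comes next. The optimised saddle point has C6-H2 measuring 1.47 Å at the transition state, against C6-H2 measuring 1.10 Å at the product end of the path. The blind forecast of 1.40 Å for C6-H2 at the transition state is 0.07 Å shorter than the calculated value and counts as a hit. The departing methyl carbon starts with C9-C6 measuring 1.53 Å at the reactant end of the path, and the saddle point shows C9-C6 measuring 2.54 Å at the transition state. For this distance, the forecast of 2.20 Å for C9-C6 is 0.34 Å shorter than the calculated value. The hydrogen's old bond goes from C2-H2 measuring 1.11 Å at the reactant end of the path to C2-H2 measuring 1.36 Å at the transition state. The saddle point has a single imaginary frequency of 1337i cm-1; of the stretching of the three forming and breaking bonds in the imaginary mode, C6-H2 makes up 54%, and of the stretching of the three forming and breaking bonds in the imaginary mode, C2-H2 makes up 46%.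

Energy convention for these notes: the level is ωB97M-V/def2-TZVP//B3LYP-D3(BJ)/def2-SVP in the gas phase and the energies are given in electronic energy, unless something else is named; a barrier is counted from the minimum at the reactant end of the path. Two other functionals on the same geometry: one gives a barrier of 74.3 kcal/mol in electronic energy above the minimum at the reactant end of the path at B3LYP-D3(BJ)/def2-SVP in the gas phase. The other gives a barrier of 82.4 kcal/mol in electronic energy above the minimum at the reactant end of the path at M06-2X/def2-TZVP//B3LYP-D3(BJ)/def2-SVP in the gas phase. The reference number is a barrier of 82.6 kcal/mol in electronic energy above the minimum at the reactant end of the path at ωB97M-V/def2-TZVP//B3LYP-D3(BJ)/def2-SVP in the gas phase. On the height, then, the blind forecast of 82.0 kcal/mol for the barrier in electronic energy above the minimum at the reactant end of the path at ωB97M-V/def2-TZVP//B3LYP-D3(BJ)/def2-SVP in the gas phase lies 0.6 kcal/mol under the calculated value and counts as a hit.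

How far have the bonds come at the top? A definition is needed here: the bond orders are of Wiberg's kind, in the IAO basis and the charges are IAO charges, at B3LYP-D3(BJ)/def2-SVP. C9-C6 stands at 71% of its change in bond order at the transition state, whereas C6-H2 stands at 46% of its change in bond order. C2-H2 stands at 46% of its change in bond order. In the calculation the three forming and breaking bonds have made 55% of their change in bond order on average. As to where the saddle point sits, the blind forecast that the transition state would be late does not hold: the saddle point is central.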